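Notes to self on the bromodiene plus acrylamide cycloaddition. What the forecaster could see: the two drawn reactants, the drawn product, the list of bonds that change, the level and the medium. What it had no access to: any energy, any length, any bond order from the calculation.

The whole reaction is `Br[C:9]([CH:8]=[CH2:4])=[CH2:7].CNC(=O)[CH:2]=[CH2:6]>>CNC(=O)[C@@H:2]1[CH2:4][CH:8]=[C:9](Br)[CH2:7][CH2:6]1`. For the names, partner A is `[CH2:4]=[CH:8][C:9](=[CH2:7])Br`, which bears C4, C7, C8 and C9, and partner B is `[CH2:6]=[CH:2]C(=O)NC`, which bears C2 and C6. Reading the drawings: C4-C2 forms and C7-C6 forms, and that closes a six-membered carbocycle. C4-C8 drops to a single bond, C9-C7 drops to a single bond, C2-C6 drops to a single bond, and C8-C9 rises to a double bond. The bromine stays on C9, the methylamide group stays on C2. C6 and C4 and C7 are plain methylene ends in the reactants. The path treated is the endo one, with the amide carbonyl s-cis to the C2-C6 double bond and the reacting atoms in a ring of six at the saddle point.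

Now the forecast, shortened. The forecaster reasoned that the amide carbonyl on C2 empties the alkene somewhat, so that the main orbital contact should run from the filled frontier orbital of the diene to the empty one of the alkene. It thought that the empty orbital of the alkene should weigh most heavily on C6, the carbon without the amide. From that the forecaster concluded that C7-C6 should be the shorter of the two new contacts at the saddle point and that C4-C2 should be the longer one. For the barrier, the forecaster judged the pair to be activated but not strongly so, and it expected an enthalpy barrier typical of such pairs with a dispersion-corrected functional. For the position, the forecaster pictured both new bonds as well inside contact distance yet still away from single-bond length, and it guessed a central transition state.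

On to the calculation, geometry before energy. The optimised saddle point has a single imaginary frequency of 457i cm-1, and the path has a single stage. Take the bond at the amide-bearing carbon: the structure shows C4-C2 measuring 2.43 Å at the transition state. For this length, the forecast of 2.32 Å for C4-C2 came out 0.11 Å too short, which counts as a hit. The other new bond, at the methylene end of partner B, appears with C7-C6 measuring 2.13 Å. The forecast of 2.12 Å for C7-C6 came out 0.01 Å too short, which counts as a hit. For reference, the finished ring has C4-C2 measuring 1.56 Å at the product end of the path and C7-C6 measuring 1.54 Å.

Energy next, with the convention stated once: energies are given in enthalpy at ωB97X-D/def2-TZVP//B3LYP-D3(BJ)/def2-SVP in the gas phase, unless something else is named, and a barrier is counted from the separated molecules. Splitting the climb into its parts, the 18.2 kcal/mol of electronic energy to distort partner A, the 8.4 kcal/mol of electronic energy to distort partner B and the electronic interaction energy of -15.7 kcal/mol between them add up to the barrier of 10.9 kcal/mol in electronic energy above the separated molecules at B3LYP-D3(BJ)/def2-SVP in the gas phase. The number I want to remember is the enthalpy one, where the computed profile has a 19.4 kcal/mol barrier in enthalpy above the separated molecules at ωB97X-D/def2-TZVP//B3LYP-D3(BJ)/def2-SVP in the gas phase. As to the height, the blind forecast of 21.5 kcal/mol for the barrier in enthalpy above the separated molecules at ωB97X-D/def2-TZVP//B3LYP-D3(BJ)/def2-SVP in the gas phase came out 2.1 kcal/mol too high. The other side of the profile lies at a reaction energy of -44.8 kcal/mol in enthalpy between the separate, relaxed molecules of the two sides at ωB97X-D/def2-TZVP//B3LYP-D3(BJ)/def2-SVP in the gas phase.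

Last question: where along the path does the saddle point sit? A word on definitions: the bond orders are of Wiberg's kind, in the IAO basis and the charges are IAO charges, at B3LYP-D3(BJ)/def2-SVP. In the bond orders, C4-C2 has covered 27% of the way to its product bond order at the transition state, and C7-C6 has covered 42% of the way to its product bond order. Averaged, the two forming bonds have made 35% of their change in bond order on average. The charge flow between the fragments is also on hand: partner A has given up 0.06 e of charge at the transition state. Concerning the position on the path, the blind forecast that the transition state would be central does not hold: the transition state is early.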